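Which bonds have to be made and broken in `O=[c:1]1[o:2][c:7](-c2ccccc2)[n:3][n:5]1-c1ccc(Cl)cc1>>O=[C:1]=[O:2].Clc1ccc([N-:5][N+:3]#[C:7]c2ccccc2)cc1`, and how high is the barrier?

C7-O2 and N5-C1 are the two bonds that break, and both lie in the five-membered ring of the reactant. As drawn, from left to right, this step is a loss of carbon dioxide from a 1,3,4-oxadiazol-2(3H)-one to a nitrile imine. C1, O2, C7, N3 and N5 make up the ring: two carbons, two adjacent nitrogens and one oxygen. C1 is a carbonyl carbon, with an unlabelled oxygen doubly bonded outside the ring, and it stands between O2 and N5. C7 stands between O2 and N3, carries a phenyl group and has a double bond to N3. N5 carries a phenyl ring with a chlorine para to the nitrogen. Cutting the two bonds gives two pieces: C1 with O2 and the outer oxygen, and the chain of C7, N3 and N5 with its two aryl groups. No bond forms between atoms that were apart. C1-O2 rises to a double bond, and C1 then holds one double bond to each oxygen in carbon dioxide. C7-N3 is drawn as a triple bond in the second product, which has a formal positive charge on N3 and a formal negative charge on N5, the end of the chain.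

Every structure stays as optimised in the gas phase; a solvent model changes the energy alone; barriers are heights above the reactant at its lowest located minimum; barriers are told in electronic energy, at B3LYP-D3(BJ)/def2-SVP. In the gas phase this step's barrier is 53.4 kcal/mol; in a conductor-like polarizable continuum model of toluene it is 52.0 kcal/mol: the change of medium shifts the barrier by -1.4 kcal/mol. In the class as counted, 111 steps, a median shift of -2.1 kcal/mol is found, and a span of -2.8 kcal/mol to -1.4 kcal/mol for eight of ten; this step is one of the counted; it lies at the upper edge of that span. For a further step that belongs to this class, to get the barrier in the conductor-like model of toluene, take 2.1 kcal/mol off the one in the gas phase, the margin being 0.7 kcal/mol (so far does the span reach from its median); the margin takes up the spread of the shift: how near a continuum model comes to a real solvent is another matter. On the present step 53.4 kcal/mol less 2.1 kcal/mol comes out at 51.3 kcal/mol; the barrier computed in the conductor-like model of toluene is 52.0 kcal/mol, a distance of 0.7 kcal/mol, inside the margin; had nothing been taken off, 1.4 kcal/mol would lie between the two.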